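`C/[N:1]=[N+:6](\C)[N-:8]C(=O)CC#N.CS[C:9]#[CH:7]>>CS[C:9]1=[CH:7][N:1](C)[N:6](C)[N:8]1C(=O)CC#N`

`C/[N:1]=[N+:6](\C)[N-:8]C(=O)C(F)F.CS[C:9]#[CH:7]>>CS[C:9]1=[CH:7][N:1](C)[N:6](C)[N:8]1C(=O)C(F)F`

Each of the two reactions drawn here, read from left to right, is a 1,3-dipolar cycloaddition of an azimine to an alkyne.

The single change between the two structures lies in the acyl group of the azimine: the carbonyl carbon carries a cyanomethyl group in the cyanomethyl member and a difluoromethyl group in the difluoromethyl member. Everything else is drawn alike. The azimine is an open chain of three nitrogens: N1 bears a methyl group and is double-bonded to N6, N6 bears another methyl group and the formal positive charge, and N8 bears the formal negative charge and the acyl group. The alkyne is the same molecule in both reactions, a terminal one, with a hydrogen on C7 and a methylthio group on C9. In both members two bonds form, N1-C7 and N8-C9, and no bond breaks. N1-N6 drops to a single bond and C7-C9 drops to a double bond. The changed group sits on none of the reacting atoms: the carbonyl carbon stands between it and N8, an atom that gains a bond. Each product is a neutral five-membered ring of N1, N6, N8, C9 and C7, with the methyl groups on N1 and N6, the acyl group on N8 and the methylthio group on C9.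

A barrier means, for both members, the height above the separated molecules; the geometries come from B3LYP-D3(BJ)/def2-SVP for both kinds of energy, the harmonic frequencies from the same level; the level and the medium stay the same throughout: B3LYP-D3(BJ)/def2-SVP, in the gas phase; two barriers that lie 1.0 kcal/mol or less apart count as too close to call; a free energy here means 298.15 K and an ideal gas at 1 atm for every molecule; the free energy, unlike the electronic energy, counts that two separate molecules give up free motion to reach one saddle point.

For the cyanomethyl member the barrier in electronic energy is 3.7 kcal/mol, for the difluoromethyl member it is 2.2 kcal/mol; the gap is 1.5 kcal/mol, and the lower barrier is the difluoromethyl member's.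

The cyanomethyl member's barrier stands at 20.2 kcal/mol and the difluoromethyl member's at 16.6 kcal/mol in free energy; the gap is 3.6 kcal/mol, and the lower barrier is the difluoromethyl member's.

Between electronic energy and free energy the two barriers move by +16.5 kcal/mol (the cyanomethyl member) and +14.4 kcal/mol (the difluoromethyl member); with its sign, as the difluoromethyl member's barrier less the cyanomethyl member's, the gap reads -1.5 kcal/mol and then -3.6 kcal/mol: a move of 2.1 kcal/mol.

Among 532 counted pairs that 359 reactions of the class form, barriers move by 13.1 kcal/mol in the median, gaps by 0.5 kcal/mol, each taken without its sign; in eight of ten pairs the gap moves by 1.0 kcal/mol at most; the order that is called in electronic energy, in 355 pairs, stands in free energy in 315, is turned round in 1 and is too close to call in 39; this pair is among those counted.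

As for a further pair of this class, the gap in electronic energy carries over to free energy as it is, within 1.0 kcal/mol in eight cases of ten; against a gap's 0.5 kcal/mol, a barrier's own median move is 13.1 kcal/mol: twice as much or more; none of these numbers says how accurate the harmonic treatment is.

This pair's gap moves by 2.1 kcal/mol, beyond the allowance of 1.0 kcal/mol; the order of the two holds, with the difluoromethyl member the lower in electronic energy as in free energy.

How often such an estimate holds was counted on some computed cases of the class; for further cases it may hold less often.

Outside that comparison, on the same geometries, the more reliable ωB97M-V/def2-TZVP gives electronic barriers of 10.3 kcal/mol for the cyanomethyl member and 11.3 kcal/mol for the difluoromethyl member. By those values the two barriers are too close to rank.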